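Question: given only the structures of `C[CH:7]=[O:2]` and `N[C:1](N)=[CH2:5]`, how high is the barrier to closing them into `C[CH:7]1[O:2][CH2:5][C:1]1(N)N`, and what does the saddle point look like?

The forecaster thought at once of a four-centre ring closure that would make both new bonds in a single event. As drawn, C7-C1 forms and O2-C5 forms. C7-O2 drops to a single bond, and C1-C5 drops to a single bond. The reacting atoms make a ring of four atoms, and C1 carries both amino groups in the reactant and in the product.

The forecaster reasoned that the two amino groups would push electron density onto C5. It reasoned that C1 would then be the carbon to bear positive charge in any polar picture. The forecaster judged the aldehyde to be electrophilic at C7 and nucleophilic at O2. To the forecaster the natural polar pairing would join the opposite ends, so the amino groups could not be expected to stabilise charge in the closure asked about. The forecaster concluded that the closure should gain nothing much from polar character and should be a thermally disfavoured one. The methyl group on C7 was expected to push the barrier up. The forecaster thought the four-membered product would offer a weak driving force. On all this the barrier was expected to be high.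

For the geometry, the forecaster argued that both new bonds should be partly made to comparable degrees. It reasoned that the carbon-carbon contact would be the tighter one because the carbonyl carbon should be the better electrophile. The forecaster pictured both pi bonds as substantially disrupted, so it expected a central transition state.

Now the calculation, geometry before energy. At the saddle point it gives 1.97 Å for C7-C1 and 2.02 Å for O2-C5 at the transition state. A word on definitions is needed for what comes next: bond orders are Wiberg bond orders in the IAO basis and charges are IAO charges, at B3LYP-D3(BJ)/def2-SVP on the data set's geometries. The new bonds are described by a C7-C1 bond order of 0.42 at the transition state and an O2-C5 bond order of 0.34. The two former double bonds show a C1-C5 bond order of 1.21 and a C7-O2 bond order of 1.22. On the share of change in each new bond: C7-C1 stands at 45% of its change in bond order, and O2-C5 stands at 35% of its change in bond order. For the pair, the two forming bonds have made 40% of their change in bond order on average. The calculation also gives a synchronicity of 0.88 at the transition state. The charges answer the question of polar character, with C1 with a charge of 0.09 e at the transition state and C5 with a charge of -0.05 e on the alkene side. On the aldehyde side there are O2 with a charge of -0.59 e and C7 with a charge of 0.27 e.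

The energies need a convention: unless something else is named, an energy here is an electronic energy at B3LYP-D3/TZVP in the gas phase, and a barrier is counted from the separate reactants, each as the data set optimised it on its own. Bond orders and charges are ours, at B3LYP-D3(BJ)/def2-SVP on the geometries of the RGD1 data set; the energies are that set's own, at B3LYP-D3/TZVP; the set assigned the saddle point to this reaction with a trained classifier, and it reports no path followed from it at a DFT level. For the forward direction the calculation gives a barrier in electronic energy at B3LYP-D3/TZVP in the gas phase (above the separate reactants, each as the data set optimised it on its own) that comes to 73.2 kcal/mol. Between the two sides it gives a reaction energy of 9.8 kcal/mol in electronic energy at B3LYP-D3/TZVP in the gas phase (between the molecules of the two sides, each as the data set optimised it on its own). For the way back it gives a reverse barrier of 63.3 kcal/mol in electronic energy at B3LYP-D3/TZVP in the gas phase (above the product as the data set optimised it on its own).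

The verdicts come item by item. On the carbon-carbon distance: the blind forecast of 2.05 Å for C7-C1 at the transition state came out 0.08 Å too long, which counts as a hit. On the oxygen-carbon distance: the forecast of 2.20 Å for O2-C5 came out 0.18 Å too long. On the position of the saddle point: the blind forecast that the transition state would be central does not hold: the saddle point is early. On the barrier: the blind forecast of 40.0 kcal/mol for the barrier in electronic energy at B3LYP-D3/TZVP in the gas phase (above the separate reactants, each as the data set optimised it on its own) came out 33.2 kcal/mol too low.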